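What has to happen in `[H]/N=[C:6](/[C:5](O)=[O:3])[C:4](=C)N>>C=[C:4](N)[O:3][C:5](O)=[C:6]=N`, and what barrier does that take?

C4-O3 has to be made and C6-C4 has to be broken. Its class: steps of two public data sets, computed anew, in which bonds between the same elements form, break and change their order in the same pattern.

Look at the reactant from the imine carbon outward. C6 carries a double bond to a nitrogen that bears one hydrogen. On one side C6 is bonded to C5, the carbon of a carboxylic acid group, with O3 as its carbonyl oxygen and a hydroxyl group beside it. On the other side C6 is bonded to C4, which bears an amino group and a double bond to a methylene end. The molecule is an open chain, with no ring as drawn and no formal charge.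

Breaking C6-C4 takes C4 off the imine carbon, and the new partner of C4 is O3. Two further bonds change in the same step. C5-C6 rises to a double bond. C5-O3 drops to a single bond. At the saddle point C4, O3, C5 and C6, the reacting atoms, form a ring of four atoms.

No hydrogen changes its atom as drawn, and the product is again an open chain with no formal charge. In the product, O3 bridges C4 and C5 through the new bond. C6 now bears C5 and the nitrogen alone, with a double bond to each: a ketenimine unit. C5 holds its hydroxyl group, and C4 holds its amino group and its methylene end.

Barriers from the minimum at the reactant end of the path, in electronic energy, in the gas phase, on geometries optimised at B3LYP-D3(BJ)/def2-SVP. This step's barrier reads 92.9 kcal/mol at B3LYP/def2-SVP and 93.2 kcal/mol at B3LYP-D3(BJ)/def2-SVP, a move by +0.3 kcal/mol. Over 241 steps of the class, computed alike, that change has a median of +0.3 kcal/mol; its middle eight tenths run from -0.4 kcal/mol to +0.7 kcal/mol: this step lies inside that span. A small median move, +0.3 kcal/mol: what counts on a next step of this class computed alike is the allowance, 0.7 kcal/mol around the barrier at B3LYP/def2-SVP with the median added: it held in eight of ten or more of these steps. On this step itself 92.9 kcal/mol with the median added gives 93.2 kcal/mol, 0.0 kcal/mol from the 93.2 kcal/mol at B3LYP-D3(BJ)/def2-SVP: within that allowance; without the median added the miss is 0.3 kcal/mol; this step is itself among the 241 steps counted.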